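The bonds to be made and changed carry the labels of this reaction, `C[c:7]1[nH][c:3](O)[cH:9][c:6]1N>>C[C:7]12N[C:3]1(O)[CH:9]=[C:6]2N`: C3-C7, C3-C9, C6-C9 and C7-C6. Sorted by what happens to the bonds, this step stands with steps that start from one molecule, from two public data sets, recomputed at one level, in which likewise a carbon-carbon bond forms, an aromatic carbon-carbon bond becomes a double bond, two aromatic carbon-carbon bonds become single bonds and two aromatic carbon-nitrogen bonds become single bonds. For the class it counts which bonds change and which of them share an atom, nothing else in the molecule; no member has more than 9 non-hydrogen atoms. The reactant is a pyrrole, a five-membered aromatic ring of four carbons and one nitrogen, and that nitrogen bears a hydrogen. The ring nitrogen is bonded to C3 and C7, which have no bond to each other in the reactant. C7 carries a methyl group, C6 an amino group, C9 a hydrogen and C3 a hydroxyl group. A new bond, C3-C7, forms between the two carbons flanking the nitrogen. C3-C9 drops to a single bond, C7-C6 drops to a single bond, and C6-C9 rises to a double bond. The product is bicyclic: a three-membered ring of C3, C7 and the nitrogen shares the new bond with a four-membered carbon ring of C3, C9, C6 and C7. C3 is now a saturated carbon bearing the hydroxyl group, C7 a saturated carbon bearing the methyl group, and the double bond carries the amino group on C6 and a hydrogen on C9. The two barriers are taken from the minimum at the reactant end of the path; one level serves throughout, B3LYP-D3(BJ)/def2-SVP in the gas phase, for geometries and harmonic frequencies too; in this class one molecule passes through the saddle point. The zero-point energy is the vibrational energy left at absolute zero; the saddle point's share less the starting point's is added to the electronic barrier. This step's barrier is 83.3 kcal/mol in electronic energy and 81.3 kcal/mol with zero-point energy: a correction of -2.0 kcal/mol. 58 of this class's steps give a median correction of -2.4 kcal/mol; their middle four fifths span -2.9 kcal/mol to -1.6 kcal/mol; the step told here lies inside that range. With 2.4 kcal/mol taken off, the electronic barrier met the barrier with zero-point energy within 0.8 kcal/mol in at least four of five counted steps; the same serves for a further step of the class. What the median correction gives here, 80.9 kcal/mol, misses the computed 81.3 kcal/mol by 0.4 kcal/mol: inside the margin.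

How often such an estimate holds was counted on some computed cases of the class; for further cases it may hold less often.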